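At the reactant end of the path, before any bond has started to change, the atoms stand as the left side of this scheme has them: `[CH2:2]=[S+:3][O-:6].CN(C)C(=O)[C:9]#[CH:1]>>CN(C)C(=O)[C:9]1=[CH:1][O:6][S:3][CH2:2]1`. The step drawn here, read from left to right, is a 1,3-dipolar cycloaddition of a sulfine (a thiocarbonyl oxide) to an alkyne.

What does the sulfine bring to the step? It is `[CH2:2]=[S+:3][O-:6]`, a chain of three heavy atoms. C2 is a methylene end with two hydrogens and carries no other group. A double bond joins C2 to S3, which bears the formal positive charge. A single bond joins S3 to O6, which bears the formal negative charge. Neither S3 nor O6 carries a further substituent.

And the alkyne? It is `CN(C)C(=O)[C:9]#[CH:1]`, with a triple bond between C9 and C1. C1 is the terminal carbon and bears one hydrogen. C9 bears the dimethylamide group, attached through its carbonyl carbon, and the amide nitrogen carries two methyl groups. The two ends of the triple bond therefore differ: hydrogen on one, the amide on the other.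

Which new bonds does the drawing ask for? Two bonds form. C2-C9 joins the methylene end of the sulfine to the alkyne carbon that bears the amide. O6-C1 joins the oxygen to the alkyne carbon that bears the hydrogen.

What becomes of the bonds already there? No bond breaks as drawn. C2-S3 drops to a single bond. C9-C1, drawn triple on the left, drops to a double bond. S3-O6 is drawn single on both sides of the arrow.

What stands at the far end of the path? The product is `CN(C)C(=O)[C:9]1=[CH:1][O:6][S:3][CH2:2]1`, and it has no formal charges. It holds a five-membered ring. That ring runs from C9 to C1, on to O6, S3 and C2, and back to C9. C9 keeps the dimethylamide group, C1 keeps its hydrogen, and C2 keeps its two hydrogens.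

And between the two ends? At the saddle point the reacting atoms form a ring of five atoms: C2, S3, O6, C1 and C9.

Energies are electronic, at B3LYP-D3(BJ)/def2-SVP in the gas phase, counted from the complex of the two partners; how far a bond has come means the share made of its change in Wiberg bond order between the path's two ends. The barrier comes to 18.4 kcal/mol, the reaction energy to -58.2 kcal/mol. The saddle point has C2-C9 at 2.26 Å (bond order 0.31) and O6-C1 at 2.06 Å (bond order 0.34). There the two forming bonds have come 30% of their way on the mean; in its class, 405 steps computed alike, the median is 30% and eight of ten lie between 28% and 31%: this step lies at that median. Halved at the median of their reaction energies, -57.5 kcal/mol, these steps show a median of 29% at the saddle points of the more downhill half and of 30% in the other half: within a point of each other: in this class the two halves do not part; this step is of the more downhill half. Beside two other classes computed alike, from the most downhill on, each with its median reaction energy and the median of how far the bonds have come at its saddle points: this step's own class, 405 steps: -57.5 kcal/mol, 30%; 174 steps of the kind a 6 pi electrocyclic ring closure: -22.7 kcal/mol, 40%; 152 steps of the kind a [1,5]-sigmatropic shift of a silyl group around a cyclopentadiene ring: +1.4 kcal/mol, 51%. On a next step of this step's class allow for 2 points to either side of the class's median: eight of ten or more of its steps lie within that. The def2-SVP basis is too small for the bonds of oxidised sulfur. On the same geometries the more reliable ωB97M-V/def2-TZVP gives this step a barrier of 25.0 kcal/mol and a reaction energy of -47.8 kcal/mol. At ωB97M-V/def2-TZVP the median reaction energy for this step's class would be about -50 kcal/mol in place of -57.5 kcal/mol.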